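Start with what sits on the atoms that react. Here is the reaction as drawn: `COC(=O)[CH:3]=[N+:7]=[N-:2].Brc1ccc(C[C:6]#[CH:1])cc1>>COC(=O)[C@@H:3]1[N:7]=[N:2][C:6](Cc2ccc(Br)cc2)=[CH:1]1`. On the diazo partner, C3 carries one hydrogen and the methyl ester group, and the chain runs on from C3 through N7, with the formal plus charge, to N2, with the formal minus charge. On the alkyne, C1 is the bare terminal carbon with its one hydrogen, while C6 carries a methylene group, and that methylene leads to a benzene ring with bromine opposite it. The two ends of the alkyne differ, and the drawing pairs them in one particular way: C3 with C1, and N2 with C6.

As drawn, from left to right, this step is a 1,3-dipolar cycloaddition of a diazo compound to an alkyne.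

Reading the right-hand side off the drawing, two bonds form, C3-C1 and N2-C6, and a ring of five atoms closes: C3, N7, N2, C6 and C1. C3-N7 drops to a single bond. C1-C6 is a triple bond in the alkyne and a double bond in the ring. N7 and N2 stay joined, drawn double on both sides, and the formal charges are gone from them. C3 now has four different neighbours: its hydrogen, the ester group, N7 and C1. The methylene stays on C6, and the bromine-bearing ring is the same on both sides of the arrow.

Two conventions before any figures. For the energies, unless the sentence names something else, read every energy as electronic energy at B3LYP-D3(BJ)/def2-SVP in the gas phase and every barrier as measured from the complex of the two partners. By bond order is meant the Wiberg bond order in the IAO basis, by charge the IAO charge.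

Where does the transition state lie? The transition state lies at 33% of the stretch of the path in which the bonds change. How far have the two forming bonds come there? The two forming bonds have made 29% of their change in bond order at the transition state, on average: by that measure (under 40% early, over 60% late) it is early; where it lies on the way, in per cent of the stretch, is another measure. How high does the transition state stand? The climb comes out as a 23.5 kcal/mol barrier above the complex of the two partners, in electronic energy at B3LYP-D3(BJ)/def2-SVP in the gas phase, next to a 25.7 kcal/mol barrier above the complex of the two partners, in electronic energy at ωB97M-V/def2-TZVP//B3LYP-D3(BJ)/def2-SVP in the gas phase. The path runs in one stage.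

What do C3-C1 and N2-C6 look like beyond the barrier? The point at 48% of the stretch of the path in which the bonds change has an electronic energy at B3LYP-D3(BJ)/def2-SVP in the gas phase of 19.6 kcal/mol above the complex of the two partners, with 2.03 Å for C3-C1 (bond order 0.55), 2.11 Å for N2-C6 (0.48). And what do the same two bonds show at the last point worth following? The point at 98% of that stretch has an energy of -30.8 kcal/mol, with 1.54 Å for C3-C1 (bond order 0.98), 1.55 Å for N2-C6 (0.99). The point at 98% of that stretch is not the path's end: its energy stands 6.9 kcal/mol above the minimum at the product end of the path. The calculation gives a reaction energy that comes to -37.7 kcal/mol between the minima at the two ends of the path, in electronic energy at B3LYP-D3(BJ)/def2-SVP in the gas phase.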